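We begin with the ring of five atoms in which the bonds change, and we read them off the step as drawn, `C[C:4]#[N+:1][O-:3].CC/[CH:7]=[N:8]/C>>CC[C@@H:7]1[O:3][N:1]=[C:4](C)[N:8]1C`. They are O3, N1, C4, N8 and C7. As drawn, from left to right, this step is a 1,3-dipolar cycloaddition of a nitrile oxide to an imine.

Let us walk round the ring. C4 carries a methyl group and a triple bond to N1. N1 bears the positive charge and is joined to O3, which bears the negative one. C7 carries an ethyl group, a hydrogen and a double bond to N8, and N8 carries a methyl group. Two bonds form: C4-N8 closes one side of the ring, and O3-C7 closes the other. N8-C7 drops to a single bond, and C4-N1 goes from triple to double as drawn.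

Now we can put our questions on the board. How high is the saddle point between these two ends? From which starting point do we count it? What becomes of the number when we keep the structures and change the level or the medium?

We need one convention for the board: what follows is electronic energy at ωB97M-V/def2-TZVP on geometries from B3LYP-D3(BJ)/def2-SVP in the gas phase, with each barrier counted from the separated molecules, wherever nothing else is named. The calculation gives an 11.7 kcal/mol barrier at ωB97M-V/def2-TZVP//B3LYP-D3(BJ)/def2-SVP in the gas phase, in electronic energy, above the separated molecules for this saddle point.

But the two partners also form a complex, and this minimum at the reactant end of the path is a starting point of its own. From that minimum, the same saddle point carries a 16.9 kcal/mol barrier at ωB97M-V/def2-TZVP//B3LYP-D3(BJ)/def2-SVP in the gas phase, in electronic energy, above the complex of the two partners.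

How far apart do the two zeros lie on the level that made our geometries? There, counted from the complex of the two partners the barrier in electronic energy at B3LYP-D3(BJ)/def2-SVP in the gas phase is 6.8 kcal/mol higher than counted from the separated molecules. One caution: in a basis of this size each partner borrows the other's basis functions once the two are close, which lowers the complex and the transition state by a few kcal/mol against the separated molecules (basis-set superposition).

Now we keep the structures and change the level alone. One set of structures, the saddle point and the minima on both sides as optimised at B3LYP-D3(BJ)/def2-SVP, gives a barrier in electronic energy above the separated molecules in the gas phase of 8.7 kcal/mol at B3LYP-D3(BJ)/def2-SVP, 11.7 kcal/mol at M06-2X/6-31G(d), 14.5 kcal/mol at M06-2X/def2-TZVP, 14.0 kcal/mol at ωB97X-D/def2-TZVP and 11.7 kcal/mol at ωB97M-V/def2-TZVP.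

Each of these levels can also be held against the level of the geometries, one at a time. We take the smaller basis set of the pair from the same functional to begin with: with B3LYP-D3(BJ)/def2-SVP as the reference, M06-2X/6-31G(d)//B3LYP-D3(BJ)/def2-SVP gives a barrier, counted from the separated molecules, that is 3.0 kcal/mol higher, in electronic energy in the gas phase. Its partner comes next on the board: with B3LYP-D3(BJ)/def2-SVP as the reference, M06-2X/def2-TZVP//B3LYP-D3(BJ)/def2-SVP gives a barrier, counted from the separated molecules, that is 5.8 kcal/mol higher, in electronic energy in the gas phase. We write the third shift beneath them: with B3LYP-D3(BJ)/def2-SVP as the reference, ωB97X-D/def2-TZVP//B3LYP-D3(BJ)/def2-SVP gives a barrier, counted from the separated molecules, that is 5.3 kcal/mol higher, in electronic energy in the gas phase.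

Last comes the medium, with two continuum models for each of two solvents. For the polar entry we start here: the barrier, counted from the separated molecules, rises by 1.7 kcal/mol on the way from the gas phase into a conductor-like polarizable continuum model of acetonitrile, at B3LYP-D3(BJ)/def2-SVP, in electronic energy. With the other model of that solvent, the barrier, counted from the separated molecules, rises by 1.9 kcal/mol on the way from the gas phase into the SMD (solvation model based on density) continuum model of acetonitrile, at B3LYP-D3(BJ)/def2-SVP, in electronic energy. We turn to the second solvent: the barrier, counted from the separated molecules, moves by 0.9 kcal/mol on the way from the gas phase into a conductor-like polarizable continuum model of toluene, at B3LYP-D3(BJ)/def2-SVP, in electronic energy: the two values count as about the same. With its other model, the barrier, counted from the separated molecules, rises by 1.6 kcal/mol on the way from the gas phase into the SMD (solvation model based on density) continuum model of toluene, at B3LYP-D3(BJ)/def2-SVP, in electronic energy.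

The path ends in the product `CC[C@@H]1ON=C(C)N1C`, with the ring closed. The step has a reaction energy of -32.6 kcal/mol at B3LYP-D3(BJ)/def2-SVP in the gas phase, in electronic energy, between the minima at the two ends of the path. The calculation gives a reaction energy of -39.9 kcal/mol at ωB97M-V/def2-TZVP//B3LYP-D3(BJ)/def2-SVP in the gas phase, in electronic energy, between the minima at the two ends of the path.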